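In `C[N-:3][N+:4]#[C:8]c1ccc(F)cc1.Br[C:1]#[CH:5]>>C[n:3]1[n:4][c:8](-c2ccc(F)cc2)[c:1](Br)[cH:5]1`, one molecule is built on the chain of N3, N4 and C8: a methyl group sits on N3, a para-fluorophenyl group sits on C8, and N4 between them bears no group at all. As drawn, N3 carries a formal negative charge, N4 carries a formal positive charge, and a triple bond joins N4 to C8. The other molecule consists of two carbons joined by a triple bond: C1 bears a bromine atom and C5 bears a hydrogen atom. The two ends of that triple bond differ, so the two molecules can join in two orientations that lead to two different products. The product as drawn shows which orientation this step takes: C8 is bonded to C1, and N3 is bonded to C5. Two bonds form, C8-C1 and N3-C5, and every atom of both molecules stays in the product. The product ring has five members, N3, N4, C8, C1 and C5, and its two nitrogens are neighbours. Each group stays on its atom. The methyl group remains on N3, next to C5 with its hydrogen, and the para-fluorophenyl group remains on C8, next to C1 with its bromine, so the aryl group and the bromine stand on neighbouring ring carbons. C8-N4 and C1-C5, both drawn as triple bonds in the reactants, stand as ring bonds in the product. The formal charges on N3 and N4 are absent from the product as drawn. How high is the barrier on the way to this ring?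

No structure was relaxed in a solvent: each number there rests on single points at the gas-phase geometries and is set against the gas phase; energies are electronic, at B3LYP-D3(BJ)/def2-SVP, the barrier counted from the complex of the two partners; 0.5 kcal/mol or less counts as about the same. For the formation of C8-C1 and N3-C5, the calculation finds a barrier of 10.5 kcal/mol in the gas phase. For acetonitrile, the conductor-like model lowers the barrier by 0.2 kcal/mol; SMD lowers it by 0.5 kcal/mol: both count as about the same as in the gas phase. For toluene, the conductor-like model lowers the barrier by 0.1 kcal/mol; SMD lowers it by 0.2 kcal/mol: both count as about the same as in the gas phase. Acetonitrile and toluene leave the barrier about where the other does, 0.1 kcal/mol apart, both in the conductor-like model. Charges are IAO charges. The labelled atoms are N3, N4 and C8 in one molecule and C1 and C5 in the other, and the bonds that change at them are the new C8-C1 and N3-C5 and the drawn triple bonds C8-N4 and C1-C5. At the transition state the labelled atoms bear 0.11 e less charge, signs aside, than at the reactant end of the path. Take 100 steps computed alike whose labelled atoms bear over 0.10 e less charge, signs aside, at the transition state: acetonitrile in the conductor-like model lowers the barrier in 31 of them, leaves it about the same in 36 and raises it in 33; this step is among the 36 with about the same barrier; in SMD acetonitrile leaves this step's barrier about the same.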